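How far along its path does the saddle point of this step lie, and where does that stand among the steps of its class?

Let us begin with what the drawing offers, the groups on and next to the reacting atoms: `COC(=O)c1ccc(S[C:8]([O:1][CH2:9][CH:2]=[CH2:5])=[S:6])cc1>>COC(=O)c1ccc(S[C:8](=[O:1])[S:6][CH2:5][CH:2]=[CH2:9])cc1`.

Take the left side, `[CH2:5]=[CH:2][CH2:9][O:1][C:8](=[S:6])Sc1ccc(C(=O)OC)cc1`. C8 has three neighbours: O1 by a single bond, S6 by a double bond, and a further sulfur that bears no label. That sulfur is joined to a benzene ring, and the ring carries a methyl ester group para to the sulfur. O1 holds a three-carbon allyl chain through C9. C9 is a methylene carbon with two hydrogens, C2 carries one hydrogen, and C5 is a methylene end with two hydrogens, joined to C2 by a double bond. No group other than hydrogen stands on C9, C2 or C5. The only substituents near the reacting atoms are therefore those on C8.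

Now the right side, `[CH2:9]=[CH:2][CH2:5][S:6][C:8](=[O:1])Sc1ccc(C(=O)OC)cc1`. The unlabelled sulfur with its ring and ester group still sits on C8, and these groups are drawn alike on both sides of the arrow. O1 now stands on C8 by a double bond, and S6 by a single bond. S6 holds the allyl chain, this time through C5, and C9 has become the methylene end.

The step drawn here, read from left to right, is a concerted [3,3] rearrangement of an O-allylic thiono compound to the S-allylic thiolo compound.

Let us go round the reacting atoms one bond at a time. S6-C5 forms, which joins the sulfur to the carbon that was the free methylene end on the left. O1-C9 breaks, which frees the chain from the oxygen. C8-O1 rises to a double bond, while S6-C8 drops to a single bond. In the chain, C9-C2 rises to a double bond, and C2-C5 drops to a single bond. The allyl chain has thus moved from O1 to S6 and is attached by its opposite end.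

At the saddle point, S6, C8, O1, C9, C2 and C5 form a ring of six atoms, lying roughly as in the boat form of cyclohexane.

At B3LYP-D3(BJ)/def2-SVP in the gas phase: electronic energies, counted from the minimum at the reactant end of the path; a bond's progress is the share made of its change in Wiberg bond order between the path's two ends.

The barrier comes to 23.9 kcal/mol, the reaction energy to -14.2 kcal/mol.

At the saddle point S6-C5 measures 2.63 Å (bond order 0.28) and O1-C9 measures 1.90 Å (bond order 0.42).

40%: so far, on the mean, the two forming and breaking bonds have come at the saddle point; over 205 steps of the class, computed alike, the median is 42%, and the middle eight tenths run from 40% to 44%: this step lies at the lower edge of that span, within a point of its end.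

These steps split at their median reaction energy, -11.7 kcal/mol: the more downhill half has its saddle points at a median of 41%, the other half at 43%: 2 points apart, the more downhill half the less far along, but step by step the tie is weak (a correlation of +0.47 between reaction energy and progress; under +0.50): in this class the two halves do not part clearly; this step is of the more downhill half.

Beside two other classes computed alike, from the most downhill on, each with its median reaction energy and the median of how far the bonds have come at its saddle points: an epoxidation of an alkene by a peracid (the Prilezhaev reaction), 179 steps: -53.6 kcal/mol, 27%; this step's class, 205 steps: -11.7 kcal/mol, 42%; a loss of carbon monoxide from a furan-2,3-dione to an alpha-oxoketene, 328 steps: +19.0 kcal/mol, 68%.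

Of every 100 steps of this step's class 0 have the bond in S6-C5's place further along at the saddle point, 77 the one in O1-C9's place, and in 23 the two are level or no call can be made; in this step O1-C9 is the further along.

Within 2 points of the median of this step's class: there lie eight of ten or more of its steps, and so much a next step of the class has to allow for.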